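How high is the barrier of this step, and does that number stay the same from one level of theory to the next?

Begin with the ring of atoms in which the bonds change. At the saddle point of `[H]/[N:4]=[N:3]/[CH:5]=[CH2:7].N/[CH:1]=[N:2]/O>>N[CH:1]1[NH:4][N:3]2[CH2:7][CH:5]2[N:2]1O` the reacting atoms form a ring of six: going round, N2, C5, C7, N3, N4 and C1. Now read the two partners. In `[H]/[N:4]=[N:3]/[CH:5]=[CH2:7]`, C5 and C7 are joined by a double bond, and so are N3 and N4, and N4 carries a hydrogen. In `N/[CH:1]=[N:2]/O`, C1 and N2 are joined by a double bond, C1 carries an amino group and N2 a hydroxy group. Three bonds are new: N2-C5 forms, C7-N3 forms and C1-N4 forms. C5-C7 drops to a single bond, N3-N4 drops to a single bond and C1-N2 drops to a single bond. The product `N[CH:1]1[NH:4][N:3]2[CH2:7][CH:5]2[N:2]1O` holds a five-membered ring of C1, N4, N3, C5 and N2, and a three-membered ring of N3, C5 and C7 shares an edge with it.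

The saddle point and the minima on both sides were optimised at B3LYP-D3(BJ)/def2-SVP in the gas phase. Every other level here is a single point on those geometries: the atoms stay where that optimisation put them, and the energy alone is worked out anew. Any number for this barrier belongs to some level, so your question has several numbers as its answer. What does the geometry's own level give, and what do the others give? How far apart do they stand?

From here on, energies are given in electronic energy at B3LYP-D3(BJ)/def2-SVP in the gas phase, unless something else is named, and a barrier is counted from the separated molecules. The geometry's own level gives a barrier in electronic energy above the separated molecules at B3LYP-D3(BJ)/def2-SVP in the gas phase that comes to 35.3 kcal/mol.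

Now the other levels, one name after another, beginning with the one that shares its basis set with the geometry's own. Here the calculation has a barrier in electronic energy above the separated molecules at B3LYP/def2-SVP//B3LYP-D3(BJ)/def2-SVP in the gas phase that comes to 41.9 kcal/mol. Then come the two levels that share the other basis set. The first of them yields a barrier in electronic energy above the separated molecules at M06-2X/def2-TZVP//B3LYP-D3(BJ)/def2-SVP in the gas phase that comes to 42.0 kcal/mol. The second yields a barrier in electronic energy above the separated molecules at ωB97M-V/def2-TZVP//B3LYP-D3(BJ)/def2-SVP in the gas phase that comes to 42.3 kcal/mol.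

That leaves the distance of each from the geometry's own level, taken in the same order. On the shared basis set, going from B3LYP-D3(BJ)/def2-SVP to B3LYP/def2-SVP//B3LYP-D3(BJ)/def2-SVP, in electronic energy in the gas phase, raises the barrier, counted from the separated molecules, by 6.6 kcal/mol. Next, going from B3LYP-D3(BJ)/def2-SVP to M06-2X/def2-TZVP//B3LYP-D3(BJ)/def2-SVP, in electronic energy in the gas phase, raises the barrier, counted from the separated molecules, by 6.7 kcal/mol. Finally, going from B3LYP-D3(BJ)/def2-SVP to ωB97M-V/def2-TZVP//B3LYP-D3(BJ)/def2-SVP, in electronic energy in the gas phase, raises the barrier, counted from the separated molecules, by 7.0 kcal/mol.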